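A: When the five-membered ketone `C[C@@H:1]1[CH:8]=[C:5](c2ccc(F)cc2)[CH2:7][C:9]1=[O:3]` gives up its carbonyl carbon, what separates the path to the E-alkene from the path to the Z-alkene?

B: Start with the atoms. What does the drawing give you?

A: The ring runs C1, C8, C5, C7, C9. C1 carries the methyl group, C5 carries the fluorophenyl group, C8 and C5 share the ring double bond, and C9 holds O3. Loss of C9 leaves a chain of four carbons, C1, C8, C5 and C7. The E-alkene step is `C[C@@H:1]1[CH:8]=[C:5](c2ccc(F)cc2)[CH2:7][C:9]1=[O:3]>>C/[CH:1]=[CH:8]/[C:5](c1ccc(F)cc1)=[CH2:7].[C-:9]#[O+:3]`. The Z-alkene step is `C[C@H:1]1[CH:8]=[C:5](c2ccc(F)cc2)[CH2:7][C:9]1=[O:3]>>C/[CH:1]=[CH:8]\[C:5](c1ccc(F)cc1)=[CH2:7].[C-:9]#[O+:3]`.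

B: The two drawings have opposite configurations at C1. The two ketones are simply mirror images, and either enantiomer can take either path. Do the paths differ in their bonds?

A: The list of bonds is the same. C1-C9 breaks and C7-C9 breaks, and C9 leaves with O3 as carbon monoxide. C1-C8 rises to a double bond, C5-C7 rises to a double bond, C9-O3 rises to a triple bond, and C8-C5 drops to a single bond. The paths differ by name: the diene is `[CH2:7]=[C:5](/[CH:8]=[CH:1]/C)c1ccc(F)cc1` on one and `[CH2:7]=[C:5](/[CH:8]=[CH:1]\C)c1ccc(F)cc1` on the other, with the methyl group placed E or Z across C1-C8.

B: Then three questions stand open. How long is each ring bond to C9 at each transition state? Where do the two transition states part company? How high is each barrier?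

A: Take the E-alkene path. In the optimised saddle point, C7-C9 at the E-alkene transition state, 2.05 Å, is shorter than C1-C9, 2.18 Å. For what comes next, bond orders are Wiberg bond orders in the IAO basis, at B3LYP-D3(BJ)/def2-SVP.

B: How far has each of those two bonds come?

A: C1-C9 has covered 62% of the way to its product bond order at the E-alkene transition state, and C7-C9 has covered 54% of the way to its product bond order.

B: Now the same two bonds on the Z-alkene path.

A: In that saddle point, C1-C9 at the Z-alkene transition state, 2.13 Å, and C7-C9, 2.16 Å, are about the same. C1-C9 has covered 60% of the way to its product bond order at the Z-alkene transition state, and C7-C9 has covered 60% of the way to its product bond order. Put as a single statement, C7-C9 and C1-C9 are about equally far along at the Z-alkene transition state.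

B: Where does each saddle point stand along its own path?

A: The transition state is central in both paths.

B: On to the heights. What is the convention for the energies?

A: Unless something else is named, an energy here is an electronic energy at ωB97M-V/def2-TZVP on geometries from B3LYP-D3(BJ)/def2-SVP in the gas phase, and a barrier is counted from the reactant at its lowest located minimum.

B: And what do the two paths show?

A: From the E-alkene path to the Z-alkene path the barrier in electronic energy above the reactant at its lowest located minimum at ωB97M-V/def2-TZVP//B3LYP-D3(BJ)/def2-SVP in the gas phase goes up by 5.3 kcal/mol, from 55.1 kcal/mol to 60.4 kcal/mol. In the calculation, the E-alkene path is favoured over the Z-alkene path, of the paths computed.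

B: What do the energies from the geometry optimisation give for the same two barriers?

A: The barrier in electronic energy above the reactant at its lowest located minimum at B3LYP-D3(BJ)/def2-SVP in the gas phase on the E-alkene path, 53.1 kcal/mol, is lower than that on the Z-alkene path, 58.1 kcal/mol.

B: Now look at the far side of each path, with the diene and carbon monoxide apart.

A: For those two pairs of products, the reaction energy in electronic energy between the separate, relaxed molecules of the two sides at ωB97M-V/def2-TZVP//B3LYP-D3(BJ)/def2-SVP in the gas phase on the E-alkene path, 24.8 kcal/mol, is lower than that on the Z-alkene path, 27.3 kcal/mol.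

B: Back to the saddle points, one ring bond at a time. What does C1-C9 show across the two paths?

A: In length, C1-C9 at the E-alkene transition state, 2.18 Å, is longer than that bond at the Z-alkene transition state, 2.13 Å. In bond order, the share of its change in bond order that C1-C9 has made at the E-alkene transition state, 62%, and that at the Z-alkene transition state, 60%, are about the same.

B: And C7-C9?

A: In length, C7-C9 at the E-alkene transition state, 2.05 Å, is shorter than that bond at the Z-alkene transition state, 2.16 Å. In bond order, the share of its change in bond order that C7-C9 has made at the Z-alkene transition state, 60%, is larger than that at the E-alkene transition state, 54%.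

B: Does the barrier go along with the C7-C9 distance at the transition state?

A: In this pair the lower barrier in electronic energy above the reactant at its lowest located minimum at ωB97M-V/def2-TZVP//B3LYP-D3(BJ)/def2-SVP in the gas phase goes with the shorter C7-C9 distance at the transition state.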